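How high is the barrier for this ring to leave its chair? `FC(F)(F)c1ccc(N2CCC([NH:3][C@@H:4]3[C@H:1]([OH:8])[CH2:5][O:7][CH2:6][CH2:9]3)CC2)nc1` The ring to watch runs through C1, C5, O7, C6, C9 and C4, with O7 as its only oxygen. C1 carries the hydroxyl oxygen O8, and its neighbour C4 carries the amine nitrogen N3. N3 holds the hydrogen H3 and links the ring to a piperidine. The nitrogen of that piperidine bears a pyridine with a trifluoromethyl group, at the far end of the molecule. The motion is a tetrahydropyran ring leaving its chair. O8 on C1 is equatorial and N3 on C4 is axial in the starting chair. The path starts from this chair, which need not be the lower one. From the chair the ring passes to a twist-boat. The source of the energies and geometries is OrbMol v2 (a neural network potential).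

The forecaster began with the bare ring, which had to be forced through a partly eclipsed geometry on its way out of the chair. The ring oxygen was taken to soften the torsions around C5, O7 and C6, as carbon-oxygen bonds carry a cheaper eclipsing cost and O7 has no hydrogen. The forecaster then read the piperidinyl amino group as a source of strain at the start, pressed against the hydrogens on C5 and C6, and expected the twist-boat to give N3 a roomier place and take a little off both the barrier and the end energy. Against that, O8 and N3 were seen as gauche in the chair, with room for a hydrogen bond between the hydroxyl and the amine that stabilised the start. A suitable twist-boat could keep part of that contact, the forecaster reasoned, but the torsion about C1-C4 might flatten and weaken it during the passage, adding a little to the barrier. The trifluoromethylpyridine end was judged too remote to act as anything but a spectator. Taken together, these pulls were thought to leave the figures for the bare ring only lightly changed.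

Values are gas-phase electronic energy, counted from the starting form. The computation returns a barrier of 9.4 kcal/mol. The barrier belongs to a single initial conformer. For the barrier the forecast came to 10.0 kcal/mol, 0.6 kcal/mol too high. The step ends 3.5 kcal/mol above its start. The ring then faces a barrier of 5.9 kcal/mol for the way back. On end minus start the forecaster offered 4.8 kcal/mol, which is 1.3 kcal/mol too high. The potential was fitted to ωB97M-V/def2-TZVPD.

The ring and the amine hydrogen trace the path. At the transition state the total pucker of the ring comes to 0.57 Å; it is 0.56 Å in the chair and 0.78 Å in the twist-boat. H3 sits on N3, outside the ring, and O7 is the ring oxygen. The contact H3···O7 reads 2.5 Å in the transition structure, against 3.3 Å in the chair and 2.2 Å in the twist-boat. Other ways out of this chair, and the other chair, were not computed.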